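What is actually on the reacting atoms? Take the azide `N#Cc1ccc([N:4]=[N+:7]=[N-:2])cc1` and the alkene `C/[CH:9]=[CH:1]\OC(F)(F)F`. N4 carries the 4-cyanophenyl ring, N2 is the free end of the azide, C1 carries the trifluoromethoxy group and C9 carries a methyl group. The reaction as drawn is `N#Cc1ccc([N:4]=[N+:7]=[N-:2])cc1.C/[CH:9]=[CH:1]\OC(F)(F)F>>C[C@@H:9]1[N:4](c2ccc(C#N)cc2)[N:7]=[N:2][C@@H:1]1OC(F)(F)F`. N4-C9 and N2-C1 form and close a ring of five atoms. The second member is `C[Si](C)(C)[N:4]=[N+:7]=[N-:2]` with the same alkene. One thing differs: a trimethylsilyl group replaces the aryl ring on N4, an atom that gains a bond.

What should that change do to the barrier? The forecaster reasoned that the group on N4 would decide it. It judged that the alkene would be only a mild donor. The forecaster expected the cyano group to pull electron density out of the azide and lower its accepting orbital. It reasoned that silicon would push electron density toward N4 and leave that orbital higher. The forecaster concluded that the 4-cyanophenyl azide would have the lower barrier, and it judged how wide the gap would be.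

How high are the two barriers? Unless something else is named, an energy here is an electronic energy at ωB97M-V/def2-TZVP on geometries from B3LYP-D3(BJ)/def2-SVP in the gas phase and a barrier is counted from the complex of the two partners. The blind forecast that the 4-cyanophenyl member would have the lower barrier holds: the barrier in electronic energy above the complex of the two partners at ωB97M-V/def2-TZVP//B3LYP-D3(BJ)/def2-SVP in the gas phase for the 4-cyanophenyl member, 27.9 kcal/mol, is lower than that for the trimethylsilyl member, 30.4 kcal/mol. Now the width of the gap. The blind forecast of 3.0 kcal/mol for the gap by which the 4-cyanophenyl member would lie below the other, both barriers taken in electronic energy above the complex of the two partners at ωB97M-V/def2-TZVP//B3LYP-D3(BJ)/def2-SVP in the gas phase, came out 0.5 kcal/mol too large, which counts as a hit. In the calculation, the barrier in electronic energy above the complex of the two partners at ωB97M-V/def2-TZVP//B3LYP-D3(BJ)/def2-SVP in the gas phase of the 4-cyanophenyl member lies 2.5 kcal/mol below that of the trimethylsilyl member.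

Next the transition states, and what has to be known about each bond. The bond orders are of Wiberg's kind, in the IAO basis, at B3LYP-D3(BJ)/def2-SVP. The bond to ask about is N4-C9, on the atom that carries the changed group. The share of its change in bond order that N4-C9 has made at the transition state of the 4-cyanophenyl member, 32%, is smaller than that at the transition state of the trimethylsilyl member, 38%. What of N2-C1, at the other end of the azide, and of the mean over both forming bonds? The two members are about the same in the mean share of their change in bond order that the two forming bonds have made and the share of its change in bond order that N2-C1 has made, all at the transition state. How evenly do the two bonds change? The synchronicity at the transition state of the trimethylsilyl member, 0.99, is larger than that at the transition state of the 4-cyanophenyl member, 0.90. Within the trimethylsilyl member alone, at the transition state of the trimethylsilyl member, N2-C1 and N4-C9 are about equally far along. Where on the path do these structures stand? The transition state is early in both members. And where does the step end? The reaction energy in electronic energy between the minima at the two ends of the path at ωB97M-V/def2-TZVP//B3LYP-D3(BJ)/def2-SVP in the gas phase for the trimethylsilyl member, -19.2 kcal/mol, is higher than that for the 4-cyanophenyl member, -23.6 kcal/mol.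

A sceptic still asks how far the barriers hang on the method. The 4-cyanophenyl member has a barrier of 23.9 kcal/mol in electronic energy above the complex of the two partners at B3LYP-D3(BJ)/def2-SVP in the gas phase for the 4-cyanophenyl member. The trimethylsilyl member has a barrier of 27.0 kcal/mol in electronic energy above the complex of the two partners at B3LYP-D3(BJ)/def2-SVP in the gas phase for the trimethylsilyl member.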